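Student: How close can somebody come to this transition state from the drawn structures alone?

Let us begin with what the forecaster could see. It had the reactant `[H]/N=[C:9](/N/[C:5](C)=[CH:6]/C)[NH2:7]` and the product `[H]/N=[C:9]1/N[C:5]1(C)[CH:6](C)[NH2:7]`, the list of the bonds that change, and the method to be used. It saw no energy, no length and no bond order from the calculation.

The drawings themselves say this. In the reactant, C9 carries an imino group, the amino nitrogen N7 and a further nitrogen that links it to C5. C5 bears a methyl group and is double-bonded to C6, which bears a methyl group as well. In the product, C9-C5 is a new bond, so C9, C5 and the linking nitrogen make up a three-membered ring. N7-C6 forms as well, and C9-N7 breaks, so the amino group ends up on C6. C5-C6 drops to a single bond. At the transition state the reacting atoms C9, C5, C6 and N7 form a ring of four atoms.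

Now the reasoning. The forecaster reasoned that the reactant would give up the conjugation running through its central carbon and would have to build a small ring with an exocyclic imine. It expected the product to lie high above the reactant, and it inferred that the transition state should therefore be late. The forecaster pictured N7 bridging from C9 to C6 while C9 swings toward C5, with poor overlap all round. Both bonds to N7 should then be stretched, and the forecaster thought that the breaking one would be the longer of the two since it is the one being abandoned. The methyl groups, in the forecaster's view, would do nothing much to bring the cost down. The barrier was expected to be very high.

Then the calculation, starting with the geometry of the saddle point. For the bond that carries the amino group to its new carbon, the optimised structure has N7-C6 at 1.77 Å at the transition state, against N7-C6 at 1.46 Å at the product end of the path. The blind forecast of 2.00 Å for N7-C6 at the transition state is 0.23 Å longer than the calculated value. The bond that the amino group leaves starts with C9-N7 at 1.38 Å at the reactant end of the path, and the saddle point shows C9-N7 at 1.54 Å at the transition state. On this distance, the forecast of 2.10 Å for C9-N7 is 0.56 Å longer than the calculated value. The guess that the breaking bond would be the longer of the two does not hold: C9-N7 is shorter than N7-C6 at the transition state.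

Lengths tell only part of how far each bond has come, and for the rest we need a definition: by bond order is meant the Wiberg bond order in the IAO basis, by charge the IAO charge, at B3LYP-D3(BJ)/def2-SVP. For the ring bond, C9-C5 has covered 51% of the way to its product bond order at the transition state. For the two bonds to nitrogen, N7-C6 has covered 61% of the way to its product bond order, and C9-N7 has covered 28% of the way to its product bond order. On average the three forming and breaking bonds stand at 46% of their change in bond order. As to where that places the saddle point on the path, the blind forecast that the transition state would be late does not hold: the transition state is central.

What remains is the height of the climb, and a convention comes with it: barriers are counted from the minimum at the reactant end of the path; unless something else is named they are given in electronic energy, in the gas phase, at ωB97M-V/def2-TZVP//B3LYP-D3(BJ)/def2-SVP. The two ends of the path are separated by a 32.6 kcal/mol reaction energy in electronic energy between the minima at the two ends of the path at ωB97M-V/def2-TZVP//B3LYP-D3(BJ)/def2-SVP in the gas phase. For the climb itself the calculation finds a barrier of 85.0 kcal/mol in electronic energy above the minimum at the reactant end of the path at ωB97M-V/def2-TZVP//B3LYP-D3(BJ)/def2-SVP in the gas phase. Here the blind forecast of 62.0 kcal/mol for the barrier in electronic energy above the minimum at the reactant end of the path at ωB97M-V/def2-TZVP//B3LYP-D3(BJ)/def2-SVP in the gas phase lies 23.0 kcal/mol under the calculated value.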